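Take the bonds to be made and broken in `C1CCC([C:9]2=[CH:8][CH2:6]C[CH2:3]2)C1>>C1CCC([C:9]2=[CH:3]C[CH:6]=[CH:8]2)C1.[H][H]`. H3-H6 forms. H3-C3 breaks, and C6-H6 breaks. As drawn, from left to right, this step is a loss of dihydrogen from a five-membered ring (a 1,4-elimination across the ring).

What are you looking at on the left? The reactant `[CH:8]1=[C:9](C2CCCC2)[CH2:3]C[CH2:6]1` is a cyclopentene with a cyclopentyl group on one of its alkene carbons. Walk round its ring with the labels. A double bond joins C9 and C8. C9 carries the cyclopentyl group and C8 carries one hydrogen. From C8 you pass to C6, a methylene carbon with H6 and a second hydrogen. From C6 you pass to a methylene carbon with no label, then to C3, a methylene carbon with H3 and a second hydrogen, and C3 in turn is bonded to C9. The ring has five atoms, and the cyclopentyl group brings a second ring of five carbons, saturated and attached to C9 through one of them.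

Where do the two hydrogens that are lost sit? H6 stands on C6 and H3 on C3, and C6 and C3 are the two ring carbons next to the double bond, one on each side. Read along C6, C8, C9 and C3 and you have a chain of four carbons with a hydrogen to give up at each end. The unlabelled methylene and the cyclopentyl group keep all their bonds. Neither the reactant nor the products carry a formal charge.

What is new on the right, in `[CH:6]1=[CH:8][C:9](C2CCCC2)=[CH:3]C1`? The ring is now a cyclopentadiene. C3-C9 rises to a double bond, C8-C6 rises to a double bond, and C9-C8 drops to a single bond. C6 and C3 now bear one hydrogen each. H3 and H6 are bonded to each other in `[H][H]`.

In this class one molecule passes through the saddle point; level, geometries and harmonic frequencies: B3LYP-D3(BJ)/def2-SVP; an ideal gas, 298.15 K, 1 atm; barriers count from the reactant at its lowest located minimum. From electronic to Gibbs free energy a barrier adds three changes: zero-point energy, thermal enthalpy, and entropy times minus the temperature. In electronic energy 61.3 kcal/mol, in free energy 56.1 kcal/mol: this reaction's correction comes to -5.2 kcal/mol. 159 reactions of the class are counted: their median correction is -4.1 kcal/mol, and four of five run from -4.8 kcal/mol to -3.7 kcal/mol; here it lies under that range. Taking 4.1 kcal/mol off the electronic barrier of each of these reactions gave the one in free energy to within 0.7 kcal/mol in at least four cases in five: the margin to keep. What the median correction gives here, 57.2 kcal/mol, misses the computed 56.1 kcal/mol by 1.1 kcal/mol: outside the margin.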